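`CC(C)/[CH:9]=[S+:1]/[O-:7].Fc1ccc([C:6]#[CH:5])cc1`

Two bonds form in this step: the new bond C9-C5 and the new bond O7-C6. C9-S1 drops to a single bond, and C5-C6 drops to a double bond. S1 and O7 are joined by a single line on both sides of the drawn equation, `CC(C)/[CH:9]=[S+:1]/[O-:7].Fc1ccc([C:6]#[CH:5])cc1>>CC(C)[C@H:9]1[S:1][O:7][C:6](c2ccc(F)cc2)=[CH:5]1`.

One reactant, `CC(C)/[CH:9]=[S+:1]/[O-:7]`, is built on a chain of three atoms, C9, S1 and O7, with a double bond from C9 to S1 and a single bond from S1 to O7. As drawn, S1 carries a formal positive charge and O7 a formal negative charge. C9 bears one hydrogen and an isopropyl group, and neither S1 nor O7 bears any further group. The other reactant, `[CH:5]#[C:6]c1ccc(F)cc1`, has a triple bond between C5 and C6. C5 is the terminal carbon and bears a hydrogen. C6 bears a para-fluorophenyl ring, with the fluorine opposite the point of attachment.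

The product, `CC(C)[C@@H:9]1[CH:5]=[C:6](c2ccc(F)cc2)[O:7][S:1]1`, is a neutral molecule with a five-membered ring of one sulfur, one oxygen and three carbons. Going round the ring from S1, the atoms run O7, C6, C5, C9 and back to S1. The isopropyl group stays on C9, which keeps its hydrogen, now has four single bonds and is drawn with a defined configuration. The para-fluorophenyl ring stays on C6, which is bonded to O7. C6 and C5 are the two ends of the ring's one double bond, and C5 keeps its hydrogen. S1 stands between O7 and C9 and carries no substituent and no formal charge.

As drawn, this reaction is a 1,3-dipolar cycloaddition of a sulfine (a thiocarbonyl oxide) to an alkyne; a card of that class is counted over 44 such reactions that we have computed ourselves, each with a path that joins its two ends; all of them are computed here along the path that bonds the substituted carbon of the alkyne to the oxygen end of the dipole, and vary in the group trans to the oxygen on the thiocarbonyl S-oxide's hydrogen-bearing carbon and in the group on the triple bond; the same holds of this reaction, which is not one of them. At ωB97M-V/def2-TZVP//B3LYP-D3(BJ)/def2-SVP in the gas phase, all energies are electronic; a barrier counts from the separated molecules. The card's median barrier, 17.9 kcal/mol, serves as the estimate for this reaction; eight of ten of the card's barriers lie between 15.9 kcal/mol and 20.4 kcal/mol. The card's test on itself: each member is left out in turn and given the median of the others; the mean absolute error is 1.3 kcal/mol, and 75% of the estimates lie within two kcal/mol. Calculated, this reaction's barrier is 21.2 kcal/mol. Against the card's middle eight tenths this barrier lies over the span's upper end. At 3.3 kcal/mol too low, the estimate's miss is larger than the card's mean error of 1.3 kcal/mol. At the saddle point, for C9-C5 eight of ten of the card's reactions have 2.06 Å to 2.24 Å; their median, the estimate, is 2.10 Å, and the calculation gives 2.02 Å, 0.08 Å from it; for O7-C6 eight of ten of the card's reactions have 2.13 Å to 2.42 Å; their median, the estimate, is 2.36 Å, and the calculation gives 2.62 Å, 0.26 Å from it. O7-C6 is the longer of the two forming bonds in the card's estimate and in the calculation alike. The saddle point is early, judged by how far the bond changes have come.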